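I start with what the two paths share. The azide `[N-:8]=[N+:9]=[N:5]c1cccc(Cl)c1` meets the cyclopropene `C[C:7]1=[CH:1]C1`. In the azide, N5 carries the chloroaryl ring, N9 is the central nitrogen and N8 is the terminal one. In the cyclopropene, C7 carries the methyl group, C1 carries a hydrogen, and C1-C7 is the double bond of a three-membered ring. I count two new bonds, each joining an end of the azide to one of those carbons. C1-C7 drops to a single bond and N5-N9 drops to a single bond. The three-membered ring stays, and a five-membered ring of three nitrogens and two carbons closes onto it.

Now the fork. The ends can pair in two ways. One path puts the methyl-bearing carbon at the terminal nitrogen: N5-C1 forms, N8-C7 forms, and the product is `C[C@@:7]12C[C@@H:1]1[N:5](c1cccc(Cl)c1)[N:9]=[N:8]2`. The other path puts the methyl-bearing carbon at the substituted nitrogen: N5-C7 forms, N8-C1 forms, and the product is `C[C@@]12C[C@@H]1N=NN2c1cccc(Cl)c1`. I write down what is open. How do the two new bonds compare at each saddle point? What barrier does each path have? Can the calculation separate the paths?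

I fix my terms for the structures: the charges are IAO charges and the bond orders are of Wiberg's kind, in the IAO basis, at B3LYP-D3(BJ)/def2-SVP. On either path the reacting atoms form a ring of five atoms at the transition state. I take one path at a time. Which new bond is the tighter in the terminal pairing? N8-C7 at the transition state of the methyl-bearing carbon at terminal nitrogen path, 2.23 Å, is shorter than N5-C1, 2.27 Å. I ask the same of the other pairing. N5-C7 at the transition state of the methyl-bearing carbon at substituted nitrogen path, 2.33 Å, is longer than N8-C1, 2.19 Å. And where do these saddle points stand on the way from the reactants to the products? The transition state is early in both paths.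

Now the heights. Barriers are counted from the separated molecules; unless something else is named they are given in electronic energy, in the gas phase, at ωB97M-V/def2-TZVP//B3LYP-D3(BJ)/def2-SVP. I set the two saddle points side by side: the barrier in electronic energy above the separated molecules at ωB97M-V/def2-TZVP//B3LYP-D3(BJ)/def2-SVP in the gas phase on the methyl-bearing carbon at substituted nitrogen path, 14.8 kcal/mol, and that on the methyl-bearing carbon at terminal nitrogen path, 15.7 kcal/mol, are about the same. I want the gap itself. The barrier in electronic energy above the separated molecules at ωB97M-V/def2-TZVP//B3LYP-D3(BJ)/def2-SVP in the gas phase of the methyl-bearing carbon at terminal nitrogen path and that of the methyl-bearing carbon at substituted nitrogen path lie 0.9 kcal/mol apart, which counts as about the same. Does the calculation pick a path? The methyl-bearing carbon at substituted nitrogen path and the methyl-bearing carbon at terminal nitrogen path lie too close to name a winner.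

Next I look at the charges, one question at a time. N8 is the terminal nitrogen on either path, so I can compare it directly. The charge on N8 at the transition state of the methyl-bearing carbon at substituted nitrogen path, -0.13 e, and that at the transition state of the methyl-bearing carbon at terminal nitrogen path, -0.14 e, are about the same. What about N5, which carries the ring? One saddle point has -0.19 e on N5 at the transition state of the methyl-bearing carbon at terminal nitrogen path. The other has -0.21 e on N5 at the transition state of the methyl-bearing carbon at substituted nitrogen path. Now the two carbons, which swap partners between the pairings. In the terminal pairing I read -0.13 e on C1 at the transition state of the methyl-bearing carbon at terminal nitrogen path and 0.01 e on C7. In the substituted pairing I read -0.17 e on C1 at the transition state of the methyl-bearing carbon at substituted nitrogen path and 0.05 e on C7.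

What do the two products come to? The reaction energy in electronic energy between the separate, relaxed molecules of the two sides at ωB97M-V/def2-TZVP//B3LYP-D3(BJ)/def2-SVP in the gas phase on the methyl-bearing carbon at terminal nitrogen path, -56.0 kcal/mol, is lower than that on the methyl-bearing carbon at substituted nitrogen path, -54.7 kcal/mol. I finish with a second pair of barriers, from the method that gave the geometries. One path has a 10.0 kcal/mol barrier in electronic energy above the separated molecules at B3LYP-D3(BJ)/def2-SVP in the gas phase on the methyl-bearing carbon at terminal nitrogen path. The other path has a 9.0 kcal/mol barrier in electronic energy above the separated molecules at B3LYP-D3(BJ)/def2-SVP in the gas phase on the methyl-bearing carbon at substituted nitrogen path.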